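I start with the bonds, and I want both reactions in front of me: `C=[C:8]1C[CH:1]=[C:4](C)[N:10]1C>>C=[C:8]1C[CH:1]1/[C:4](C)=[N:10]/C`, then `C[C@H:9]1OCC[C@H:7]1[OH:6]>>C[C@:9]1([OH:6])OCC[CH2:7]1`.

Take the first reaction. One bond forms and one breaks. C8-C1 forms. N10-C8 breaks. Two further bonds change their order and stay in place. N10-C4 rises to a double bond. C4-C1 drops to a single bond. That makes four bonds to track, all among four atoms: C8, C1, C4 and N10.

Now I read the reactant atom by atom. It is a five-membered ring with one nitrogen, N10. I walk round it: N10, C8, a methylene carbon, C1, C4, and back to N10. C8 carries a terminal methylene group through a double bond outside the ring. C1 and C4 share the double bond inside the ring. C1 carries one hydrogen. C4 carries a methyl group. N10 carries a methyl group of its own.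

Next I walk the product. It has a ring of three carbons: C8, the methylene carbon and C1. C8 still has its terminal methylene group. C1 still has its hydrogen, and it now bears a side chain. That side chain is C4 with its methyl group, doubly bonded to N10, and N10 has kept its methyl group. The nitrogen stands outside the ring now. C8 has traded its partner: it held N10 at the start, and it holds C1 at the end. New at the end are the all-carbon ring and the carbon-nitrogen double bond. At the saddle point the reacting atoms form a ring of four atoms. I commit to that picture and move on.

Now the second reaction. Two bonds form and two break. C7-H9 forms. C9-O6 forms. C9-H9 breaks. C7-O6 breaks. All four sit on one pair of neighbouring carbons, C7 and C9.

I read this reactant the same way. It is a five-membered ring with one oxygen. I walk round it: the ring oxygen, C9, C7, two methylene carbons, and back to the ring oxygen. C9 carries a methyl group and H9. C7 carries the hydroxyl group, through O6, and a hydrogen of its own. Both C9 and C7 are drawn with stereo marks.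

Then the product. The ring is still five atoms, with the same ring oxygen. The former H9 now sits on C7, beside the hydrogen that was already there. C7 has become a methylene carbon, and its stereo mark is gone. O6 now sits on C9, with its hydrogen. C9 bears the methyl group, the hydroxyl group and the ring oxygen, and it keeps a stereo mark. H9 and O6 have changed places across the two carbons. New at the end is a carbon with two oxygens on it. Here too the reacting atoms form a ring of four atoms at the saddle point.

I put the two drawings side by side. Each starts from a five-membered ring with one atom in it that is neither carbon nor hydrogen. Each is neutral throughout. The first reaction has nitrogen and two double bonds at the start, and its ring shrinks to three carbons. The second reaction has two oxygens and no double bond, and its ring stays whole.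

Going down the lists of changing atoms, I note that in the second reaction a hydrogen is among the atoms whose bonds form or break, in the first reaction none is; both start from one molecule and end as one; the two are paired because their electronic barriers lie within 5.0 kcal/mol, their heavy atoms within three, they share no molecule and are not of one class.

I look once more at the two drawings: a nitrogen leaves a ring in the first reaction, and a hydrogen and a hydroxyl group trade carbons in the second.

Each barrier is counted from the minimum at the reactant end of the path; all stand at ωB97M-V/def2-TZVP on geometries from B3LYP-D3(BJ)/def2-SVP in the gas phase. Zero-point and thermal terms come from a frequency calculation at B3LYP-D3(BJ)/def2-SVP, at 298.15 K.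

For the first reaction, in kcal/mol: 87.3 in electronic energy, 83.6 with zero-point energy, 84.1 as an enthalpy, 82.7 as a free energy (harmonic, 1 atm), 82.9 as a free energy (low modes after Grimme, 1 M). For the second reaction, in kcal/mol: 89.7 in electronic energy, 83.8 with zero-point energy, 84.2 as an enthalpy, 83.7 as a free energy (harmonic, 1 atm), 83.6 as a free energy (low modes after Grimme, 1 M).

A move of the standard state from 1 atm to 1 M changes neither free-energy barrier: one species goes in and one saddle point comes out in each reaction. What is left of the last step once the standard state is set aside, about +0.1 in the first reaction and about -0.1 kcal/mol in the second, is the low modes' treatment after Grimme.

In electronic energy the second reaction's barrier is the higher by 2.4 kcal/mol; in free energy (low modes after Grimme, 1 M) the two lie within 1.0 kcal/mol of each other: the gap has closed to within that mark. Step by step, the first reaction's barrier less the second's changes by +2.2 with zero-point energy, by +0.1 on the way to enthalpy, by -0.9 on the way to free energy and by +0.3 kcal/mol in the last step: together +1.7 kcal/mol, from -2.4 kcal/mol in electronic energy to -0.7 kcal/mol in free energy (low modes after Grimme, 1 M); a plus raises the first reaction's barrier against the second's. The largest of the four parts is that of zero-point energy; in 74 of every 100 pairs of this kind (a hydrogen at the changing bonds in one reaction alone; both from one molecule to one) chosen as this one is, computed alike, in which one step leads at all, the same step leads; the parts of zero-point energy and of the step to free energy have opposite signs. Zero-point energy shifts the second reaction's barrier by -5.9 and the first reaction's by -3.7 kcal/mol; the lower of the two steps is the second reaction's.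

In the second reaction C9-H9 breaks, and it sits on the ring carbon that bears the methyl group, next to the ring oxygen.

Before anything changes the first reaction has eleven bonds to hydrogen as drawn, the second ten. The first reaction has eleven modes above 2,500 cm-1 in the reactant and eleven at the saddle point; the second has ten and nine; in both the first count equals the number of bonds to hydrogen atoms; in the second reaction one bond to hydrogen breaks, C9-H9, and one such mode is missing at the saddle point; in the first reaction none breaks and none is missing. The first reaction's zero-point step has -0.1 from the modes above 2,500 cm-1 and -3.6 kcal/mol from all other modes together, the second's -3.5 and -2.4 kcal/mol: the part of the modes above 2,500 cm-1 is the lower in the second reaction. In this pair, as in 79 of 100 of its kind, the lower zero-point step is that of the reaction with a hydrogen among the atoms whose bonds form or break; here every pair of the kind is counted, whichever step leads, and only the two zero-point steps are compared. The modes above 2,500 cm-1 are the stretches of the bonds to hydrogen; in the second reaction the hydrogen whose bond breaks has no such stretch at the saddle point, and that stretch's zero-point energy comes off the barrier; of the gap of 3.4 kcal/mol that the modes above 2,500 cm-1 put between the two zero-point steps, all other modes together close 1.2 kcal/mol again.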